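Start with what sits where in this reaction: `C[C:5]#[N+:3][N-:8]/[CH:6]=[C:4](/C(F)F)[CH3:10]>>C/[CH:5]=[N:3]/[N:8]=[CH:6]\[C:4](C(F)F)=[CH2:10]`. On the left, C5 carries a methyl group and is triple-bonded to N3, and N3 is joined to N8. N3 bears the formal plus charge and N8 the formal minus. N8 is attached to C6, which is double-bonded to C4. C4 carries a difluoromethyl group and the methyl carbon C10, and C10 holds H10. On the right, the former H10 sits on C5 beside its methyl group, and C10 is a methylene end on C4, still next to the difluoromethyl group. As drawn, H10-C5 forms and H10-C10 breaks. C10-C4 rises to a double bond, C6-N8 rises to a double bond, and C4-C6 drops to a single bond. N3-C5 is drawn triple on the left and double on the right.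

As drawn, from left to right, this step is a [1,6] shift of hydrogen from a methyl group, cis to the dipole on the far carbon of the vinyl group, to the nitrile carbon of an N-vinyl nitrile imine, giving an azine. This shift is one of two rival steps of this nitrile imine, and this calculation does not show it to beat the other, ring closure to a 4H-pyrazole.

The saddle point and the minima on either side were optimised at B3LYP-D3(BJ)/def2-SVP, and every other level here is a single point on those structures. As a chemist reading this, I have plain questions. How high is the barrier for carrying H10 from C10 to C5? Where does the product lie against the reactant? How far apart do the numbers from different levels lie?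

What follows is electronic energy at B3LYP-D3(BJ)/def2-SVP in the gas phase, with each barrier counted from the reactant at its lowest located minimum, wherever nothing else is named. For the hydrogen shift, the calculation gives a barrier of 26.4 kcal/mol in electronic energy above the reactant at its lowest located minimum at B3LYP-D3(BJ)/def2-SVP in the gas phase. For the step as a whole there is a reaction energy that comes to -16.4 kcal/mol in electronic energy between the reactant and the product, each at its lowest located minimum at B3LYP-D3(BJ)/def2-SVP in the gas phase.

A change of basis set comes next, and it brings a barrier of 26.8 kcal/mol in electronic energy above the reactant at its lowest located minimum at B3LYP-D3(BJ)/def2-TZVP//B3LYP-D3(BJ)/def2-SVP in the gas phase. With it goes a reaction energy that comes to -16.5 kcal/mol in electronic energy between the reactant and the product, each at its lowest located minimum at B3LYP-D3(BJ)/def2-TZVP//B3LYP-D3(BJ)/def2-SVP in the gas phase. Set against the geometry's own level, from B3LYP-D3(BJ)/def2-SVP to B3LYP-D3(BJ)/def2-TZVP//B3LYP-D3(BJ)/def2-SVP the barrier, counted from the reactant at its lowest located minimum, moves by 0.4 kcal/mol: the two values count as about the same; both barriers are in electronic energy in the gas phase.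

The next single point uses another functional and yields a barrier of 25.6 kcal/mol in electronic energy above the reactant at its lowest located minimum at PBE0-D3(BJ)/def2-TZVP//B3LYP-D3(BJ)/def2-SVP in the gas phase. Its figure for the whole step is a reaction energy that comes to -15.1 kcal/mol in electronic energy between the reactant and the product, each at its lowest located minimum at PBE0-D3(BJ)/def2-TZVP//B3LYP-D3(BJ)/def2-SVP in the gas phase. Once more against the starting level, from B3LYP-D3(BJ)/def2-SVP to PBE0-D3(BJ)/def2-TZVP//B3LYP-D3(BJ)/def2-SVP the barrier, counted from the reactant at its lowest located minimum, moves by 0.8 kcal/mol: the two values count as about the same; both barriers are in electronic energy in the gas phase.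

A third functional comes with two basis sets. One of them offers a barrier of 27.0 kcal/mol in electronic energy above the reactant at its lowest located minimum at ωB97X-D/6-311+G(d,p)//B3LYP-D3(BJ)/def2-SVP in the gas phase. Beside it stands a reaction energy that comes to -19.6 kcal/mol in electronic energy between the reactant and the product, each at its lowest located minimum at ωB97X-D/6-311+G(d,p)//B3LYP-D3(BJ)/def2-SVP in the gas phase. For this pairing, from B3LYP-D3(BJ)/def2-SVP to ωB97X-D/6-311+G(d,p)//B3LYP-D3(BJ)/def2-SVP the barrier, counted from the reactant at its lowest located minimum, moves by 0.6 kcal/mol: the two values count as about the same; both barriers are in electronic energy in the gas phase.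

The other basis set offers a barrier of 27.9 kcal/mol in electronic energy above the reactant at its lowest located minimum at ωB97X-D/def2-TZVP//B3LYP-D3(BJ)/def2-SVP in the gas phase. Its partner number is a reaction energy that comes to -18.3 kcal/mol in electronic energy between the reactant and the product, each at its lowest located minimum at ωB97X-D/def2-TZVP//B3LYP-D3(BJ)/def2-SVP in the gas phase. That leaves one comparison: from B3LYP-D3(BJ)/def2-SVP to ωB97X-D/def2-TZVP//B3LYP-D3(BJ)/def2-SVP the barrier, counted from the reactant at its lowest located minimum, rises by 1.5 kcal/mol; both barriers are in electronic energy in the gas phase.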